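As drawn, the reaction is `c1cc2n[c:5](c(NCCCC)n2cc1)[CH:9](C)C.[N:6]1(C(=O)c2c(cccc2)C1=O)[O:3]>>n12c([c:5]([C:9](C)C)nc1cccc2)NCCCC.O=C1[N:6]([OH:3])C(c2c1cccc2)=O`. On the left stands the substrate beside the phthalimide oxyl. The substrate has a five-membered ring fused to a six-membered ring, and it carries a butylamino group. Its ring atom C5 bears an isopropyl group, whose central carbon C9 holds H9. In the phthalimide oxyl, the oxygen O3 sits on N6 as a radical centre. On the right, C9-H9 breaks and H9-O3 forms.

Read left to right, the step is a hydrogen atom transfer to the phthalimide N-oxyl radical.

The forecaster saw the drawings, the changing bonds, the method and what was asked, but no number. The forecaster reasoned that the radical left on C9 would spread into the fused rings through C5. It judged the tertiary carbon-hydrogen bond to be weak, and it expected a strong oxygen-hydrogen bond in the product. The forecaster concluded that the step would be modestly exothermic. The forecaster argued that the electrophilic oxyl would draw charge from the substrate at the transition state and lower the barrier. Against this, it expected a small cost from turning the isopropyl hydrogen out of the ring plane. It also expected some binding between the two partners to be lost at the saddle point. The forecaster reasoned that a transfer close to thermoneutral would have a nearly central transition state. It assumed oxygen-hydrogen bonds to be intrinsically shorter than carbon-hydrogen bonds, and it expected H9-O3 to come out as the shorter distance at the transition state.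

The structures and energies were taken from OrbMol v2, which is a neural network potential. The potential imitates ωB97M-V/def2-TZVPD. Electronic energies were corrected by a small network taught on similar steps at the potential's target DFT level. For what follows, barriers are counted from the complex of the two partners, in gas-phase electronic energy. The step has a reaction energy of -0.7 kcal/mol from the first minimum to the last, with the products still together as one complex. For the height of the step, the calculation arrives at a barrier of 17.6 kcal/mol; the blind forecast of 11.0 kcal/mol for the barrier lay 6.6 kcal/mol too low. The start is one located arrangement of the partners, in one conformer, which need not be the lowest.

The geometry comes next, beginning with the heavy atoms around the transfer. In the calculation, the bond joining C9 to the ring shows C5-C9 at 1.51 Å at the reactant end, a C5-C9 distance of 1.47 Å at the transition state and a C5-C9 distance of 1.41 Å at the product end of the path. On the oxyl side, the computed structures have an N6-O3 separation of 1.25 Å at the path's start, an N6-O3 distance of 1.32 Å at the saddle point and an N6-O3 distance of 1.36 Å at the product end of the path.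

That leaves the two bonds to the moving hydrogen. The carbon side has C9-H9 measuring 1.09 Å at the start of the path. Beside it stands a C9-H9 distance of 1.28 Å in the transition structure; the guess of 1.28 Å for C9-H9 was right to the printed digit. The oxygen side has H9-O3 at 0.99 Å at the product end. Beside that value stands an H9-O3 distance of 1.28 Å in the transition structure; the forecast of 1.22 Å for H9-O3 lay 0.06 Å too short. Electronic energies include no zero-point energy, while a hydrogen moves in this step. Not drawn is a hydrogen bond at the end, from the former H9 to a ring nitrogen (one bond from C5).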